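`c1coc([C:5]2=[CH:3][CH2:4][CH2:13][CH:10]=[CH:11]2)c1.[CH:8]#[CH:7]`

H4-C8 and H13-C7 have to be made and H4-C4 and C13-H13 broken: what barrier does that take in `c1coc([C:5]2=[CH:3][CH2:4][CH2:13][CH:10]=[CH:11]2)c1.[CH:8]#[CH:7]>>c1coc(-[c:5]2[cH:11][cH:10][cH:13][cH:4][cH:3]2)c1.[CH2:8]=[CH2:7]`? The step drawn here, read from left to right, is a transfer of two hydrogens from a cyclohexadiene to an alkyne, drawn as one step. The cyclohexadiene is a six-membered carbon ring with a furan ring on C5, joined there through the furan carbon next to oxygen. Its two drawn double bonds are C5-C3 and C10-C11, and C5 is bonded to C11. C4 and C13 are adjacent methylene carbons: C4 is bonded to C3 and carries H4 and one further hydrogen, and C13 is bonded to C10 and carries H13 and one further hydrogen. The alkyne is acetylene, with C8 triple-bonded to C7 and one hydrogen on each carbon. The new ring is a benzene ring with the furan ring on C5, and C4 and C13 now bear one hydrogen each. C8-C7 drops to a double bond, and the second product is ethylene, with the former H4 on C8 and the former H13 on C7. Electronic energies in the gas phase, barriers from the separated molecules; both levels on geometries from B3LYP-D3(BJ)/def2-SVP. -4.3 kcal/mol: by so much this step's barrier moves from B3LYP/def2-SVP, 27.0 kcal/mol, to B3LYP-D3(BJ)/def2-SVP, 22.7 kcal/mol. In its class 46 steps are computed alike, median move -5.3 kcal/mol; the middle eight tenths reach from -6.9 kcal/mol to -4.4 kcal/mol: this step lies over the upper end of that span. Take the barrier at B3LYP/def2-SVP of a next step computed alike and add the median of its class; the barrier at B3LYP-D3(BJ)/def2-SVP should lie within 1.6 kcal/mol of that: in the class itself that held for eight of ten or more of the steps. With no median added, this step's two barriers, 27.0 kcal/mol and 22.7 kcal/mol, are 4.3 kcal/mol apart; the sum with the median is 21.7 kcal/mol, 1.0 kcal/mol the distance left: within the allowance; that allowance is the span's longer side from the median: a step can lie beyond the end nearer the median and within the allowance. The 46 steps counted include this step. This step's barrier is better taken from ωB97M-V/def2-TZVP, which on the same geometries gives 33.7 kcal/mol.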